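Which groups sit on the reacting atoms of `CC(=O)O[C:1]1=[CH:3][O:4][C:2]1(C)C>>CC(=O)O[C:1]([CH:3]=[O:4])=[C:2](C)C`? C1 carries an acetoxy group, bound through its ester oxygen. C2 carries two methyl groups and no hydrogen. C3 carries one hydrogen. O4 carries no substituent: its only neighbours are C3 and C2.

How are these atoms joined in the reactant? The reactant, `CC(=O)O[C:1]1=[CH:3][O:4][C:2]1(C)C`, holds a four-membered ring of three carbons and one oxygen. Going round it, the atoms stand in the sequence C1, C3, O4, C2 and back to C1. The one double bond of the ring joins C1 and C3. Single bonds join C3 to O4, O4 to C2 and C2 to C1. C2 thus stands between the ring oxygen and the carbon with the acetoxy group, and it holds both methyl groups.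

As drawn, from left to right, this step is a four-electron ring opening of a 2H-oxete.

What does the product look like? The product, `CC(=O)O[C:1]([CH:3]=[O:4])=[C:2](C)C`, has no ring. C3 and O4 now make up a formyl group, with C3 keeping its hydrogen and O4 standing at the end of the chain. That formyl group sits on C1, which also keeps the acetoxy group. C1 is joined by a double bond to C2, and C2 keeps both methyl groups.

Which bonds change? Setting the two drawings side by side gives four bonds. O4-C2 breaks, and the ring opens there. O4-C3 rises to a double bond. C1-C2 rises to a double bond. C3-C1 drops to a single bond. No two atoms that are apart in the reactant become bonded in the product.

What stays as it was? Every substituent stays on its atom: the acetoxy group on C1, the two methyl groups on C2 and the hydrogen on C3. The carbonyl group of the acetoxy group stands outside the ring, and none of its bonds is among the four.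

What does each reacting carbon bear at the end? In the product, C1 bears the acetoxy group and the formyl group at one end of the carbon-carbon double bond, and C2 bears the two methyl groups at the other. C3 is the one reacting atom with a hydrogen on it, at both ends of the step.

At B3LYP-D3(BJ)/def2-SVP in the gas phase: electronic energies, counted from the minimum at the reactant end of the path; a bond's progress is the share made of its change in Wiberg bond order between the path's two ends. 23.7 kcal/mol is the barrier, -27.3 kcal/mol the reaction energy. The saddle point has O4-C2 at 2.09 Å (bond order 0.42).

The breaking bond has come 56% of its way at the saddle point; the 224 steps of its class computed alike show a median of 48%, eight of ten between 45% and 57%: this step lies at the upper edge of that span, within a point of its end. Of these steps the half with a reaction energy of -27.5 kcal/mol or under has its saddle points at a median of 48%, the other half at 51%: 3 points apart, the more downhill half the less far along, but step by step the tie is weak (a correlation of +0.29 between reaction energy and progress; under +0.50): in this class the two halves do not part clearly; this step is of the less downhill half. Its class beside two others computed alike, in the order of their median reaction energies; each gives that median and the median of how far the bonds have come at the saddle points: 103 steps of the kind a 1,5-electrocyclisation of an N-vinyl nitrile imine: -39.9 kcal/mol, 26%; this step's own class, 224 steps: -27.5 kcal/mol, 48%; 31 steps of the kind a 1,5-shift of a silyl group between the two oxygens of a silyl enol ether of a 1,3-dicarbonyl compound: +0.7 kcal/mol, 50%. On a next step of this step's class allow for 9 points to either side of the class's median: eight of ten or more of its steps lie within that. At the more reliable ωB97M-V/def2-TZVP the median reaction energy for the 1,5-electrocyclisation of an N-vinyl nitrile imine would be about -51 kcal/mol in place of -39.9 kcal/mol.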